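Which bonds change in this step, between which atoms, what does the computed barrier come to, and what is to be allowed for on a next step of its class? In `C/[N:7]=[CH:3]/[O:8][c:4]1ccc(-c2ccccc2)cn1` a methyl group sits on N7, a single hydrogen sits on C3, and C4 is a carbon of a pyridine ring, bonded directly to the ring nitrogen. The right-hand side is `C[N:7]([CH:3]=[O:8])[c:4]1ccc(-c2ccccc2)cn1`. The step drawn here, read from left to right, is a Chapman rearrangement.

The pyridine ring has six atoms, five carbons and one nitrogen, and a phenyl group hangs on the ring carbon across from C4. In the reactant, the labelled atoms form an open chain running from C4 through O8 and C3 to N7. C4 and O8 share a single bond, as do O8 and C3, while C3 and N7 share a double bond. C4 has three neighbours: O8, the ring nitrogen and a ring carbon bearing hydrogen. Neither side of the step carries a formal charge, and the two sides are isomers.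

One bond forms and one breaks, and two change their order. C4-N7 forms and C4-O8 breaks. O8-C3 rises to a double bond, and C3-N7 drops to a single bond. The new bond joins the ring directly to N7, which now bears the methyl group, the ring and C3. C3 keeps its hydrogen and now carries a double bond to O8, giving a formyl group on N7.

Geometries from B3LYP-D3(BJ)/def2-SVP; on them electronic energies in the gas phase, barriers from the reactant at its lowest located minimum. This step's barrier reads 40.3 kcal/mol at B3LYP/def2-SVP and 39.9 kcal/mol at B3LYP-D3(BJ)/def2-SVP, a move by -0.4 kcal/mol. For that change the class's median is -0.3 kcal/mol over 102 steps computed alike; eight of ten lie between -1.2 kcal/mol and +0.2 kcal/mol; this step lies inside that span. Between B3LYP/def2-SVP and B3LYP-D3(BJ)/def2-SVP the class's median move is small, -0.3 kcal/mol: on a next step of this class computed alike it is the allowance that counts: 0.9 kcal/mol around the barrier at B3LYP/def2-SVP with the median added, as in eight of ten or more of these steps. Held against this step: the sum, 40.0 kcal/mol, lies 0.1 kcal/mol from the barrier at B3LYP-D3(BJ)/def2-SVP, 39.9 kcal/mol: inside the allowance.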